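How close can someone come to the barrier and the transition state of this step from the structures alone?

Begin with what the forecaster could see, and what not. It had the structures, the bonds that change, the level and the medium, and it had no number from the calculation. The reaction as drawn is `C[C:1]#[C:9][C@@H:3](C(F)F)[O:4][S:5]C>>C[C:1](=[C:9]=[CH:3]C(F)F)[S@@:5](C)=[O:4]`.

Read the left side first. C1 carries a methyl group and is triply bonded to C9. C9 is joined to C3, which bears a hydrogen, the difluoromethyl group and O4. O4 is bonded to S5, and S5 carries the second methyl group. On the right side, S5 is bonded to C1 and doubly bonded to O4, and C1, C9 and C3 form a chain of two double bonds. By the drawing, C1-S5 forms and C3-O4 breaks.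

The step drawn here, read from left to right, is a [2,3]-sigmatropic rearrangement of a propargylic sulfenate to an allenyl sulfoxide.

The forecaster pictured a cyclic transition state in which S5 would attack C1 and C3-O4 would break. It reasoned that the methyl group on C1 would make that carbon a bit less electrophilic toward sulfur and would raise the barrier a little. It expected partial positive charge to develop at C3. The forecaster argued that the difluoromethyl group would destabilize that charge and raise the barrier somewhat. The forecaster judged that both effects would go into its figure for the barrier. The forecaster reasoned that C1-S5 would still be long at the transition state because it pictured sulfur as a large, soft atom. C3-O4 was expected to be stretched beyond its equilibrium value and still unbroken. The forecaster reasoned that both bonds would be partly made and broken to a comparable degree; it judged the transition state central.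

Now to the calculation. Unless something else is named, barriers are counted from the minimum at the reactant end of the path and given in electronic energy, in the gas phase, at PBE0-D3(BJ)/def2-TZVP//B3LYP-D3(BJ)/def2-SVP.

For the step as a whole, the calculation has a reaction energy of -6.9 kcal/mol between the minima at the two ends of the path, in electronic energy at PBE0-D3(BJ)/def2-TZVP//B3LYP-D3(BJ)/def2-SVP in the gas phase. The climb itself comes out as a 16.0 kcal/mol barrier above the minimum at the reactant end of the path, in electronic energy at PBE0-D3(BJ)/def2-TZVP//B3LYP-D3(BJ)/def2-SVP in the gas phase. The blind forecast of 20.0 kcal/mol for the barrier in electronic energy above the minimum at the reactant end of the path at PBE0-D3(BJ)/def2-TZVP//B3LYP-D3(BJ)/def2-SVP in the gas phase came out 4.0 kcal/mol too high.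

Turn next to the geometry. Take the new carbon-sulfur bond, whose end point is C1-S5 at 1.86 Å at the product end of the path. Along the path the calculation places C1-S5 at 2.39 Å at the transition state. The forecast of 2.38 Å for C1-S5 came out 0.01 Å too short, which counts as a hit.

The carbon-oxygen bond sets out as C3-O4 at 1.43 Å at the reactant end of the path. The optimised geometry then has C3-O4 at 1.98 Å at the transition state. As to this breaking bond, the forecast of 2.00 Å for C3-O4 came out 0.02 Å too long, which counts as a hit.

Lengths are one measure, and electrons give another. Charges are IAO charges and bond orders are Wiberg bond orders in the IAO basis, at B3LYP-D3(BJ)/def2-SVP. The two drawn bonds carry C1-S5 with a bond order of 0.34 at the transition state and C3-O4 with a bond order of 0.40. Around the ring there are also C1-C9 with a bond order of 2.33, C9-C3 with a bond order of 1.43 and O4-S5 with a bond order of 1.15. The charges on sulfur and oxygen begin with 0.34 e on S5 at the reactant end of the path and -0.51 e on O4. Next come 0.68 e on S5 at the transition state and -0.68 e on O4.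

How far have the two drawn bonds come? C1-S5 stands at 44% of its change in bond order, and C3-O4 stands at 58% of its change in bond order. On average the two forming and breaking bonds stand at 51% of their change in bond order, with a synchronicity of 0.86 at the transition state. The path runs in one stage. On the look of the saddle point, the blind forecast that the transition state would be central holds: the transition state is central.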